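`CC(C)(C)/[CH:8]=[CH:4]/[CH:1]=[CH2:7].N#C[C:5]#[CH:9]>>CC(C)(C)[C@@H:8]1[CH:4]=[CH:1][CH2:7][C:5](C#N)=[CH:9]1`

`CC/[CH:8]=[CH:4]/[CH:1]=[CH2:7].N#C[C:5]#[CH:9]>>CC[C@H:8]1[CH:4]=[CH:1][CH2:7][C:5](C#N)=[CH:9]1`

Each of the two reactions drawn here, read from left to right, is a Diels-Alder reaction with an alkyne as the dienophile.

The two structures differ at one position: the group on C8 is tert-butyl in the tert-butyl member and ethyl in the ethyl member. Everything else in the reactants is shared. Each diene is an open chain of four carbons, C7, C1, C4 and C8, with double bonds C7-C1 and C4-C8 and a methylene end at C7. The partner in both reactions is one alkyne, whose triple bond C5-C9 carries a cyano group on C5 and a hydrogen on C9. Two new single bonds form, C7-C5 and C8-C9, and none breaks. C7-C1 drops to a single bond, C4-C8 drops to a single bond, C1-C4 rises to a double bond, and C5-C9 drops to a double bond. The changed group sits directly on a reacting atom: C8 is an end of the diene and an end of the new bond C8-C9. Each product is a six-membered ring of C8, C4, C1, C7, C5 and C9, a cyclohexadiene with double bonds C1-C4 and C5-C9. In that ring C7 is a methylene, and C8, bonded to C4 and C9, bears a hydrogen and the tert-butyl or ethyl group.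

Each structure is the one optimised in the gas phase, with the solvent model added by a single-point calculation; the kind of energy and the level stay the same throughout: electronic energy, at B3LYP-D3(BJ)/def2-SVP; the two barriers have the same kind of zero: the separated molecules; two barriers that lie 1.0 kcal/mol or less apart count as too close to call. The tert-butyl member's barrier stands at 14.5 kcal/mol and the ethyl member's at 13.4 kcal/mol in the gas phase; between the two lies a gap of 1.1 kcal/mol, the ethyl member being the lower. In a conductor-like polarizable continuum model of toluene one finds a barrier of 14.2 kcal/mol for the tert-butyl member and of 13.1 kcal/mol for the ethyl member; between the two lies a gap of 1.1 kcal/mol, the ethyl member being the lower. Set against the gas phase, the conductor-like model of toluene moves the tert-butyl member's barrier by -0.3 kcal/mol and the ethyl member's by -0.3 kcal/mol; the gap, the ethyl member's barrier less the tert-butyl member's, stays at -1.1 kcal/mol: unchanged to the tenth. With 210 pairs of 233 reactions of this class counted, the same change of medium moves a barrier by 0.3 kcal/mol in the median and a pair's gap by 0.2 kcal/mol, sizes without sign; eight of ten gaps move by 0.5 kcal/mol or less; 135 of the pairs have a gap that is called in the gas phase: in the conductor-like model of toluene the order is kept in 126 of these, turned round in none and too close to call in 9; this pair is among those counted. Turning to a further pair of the class, the gap in the gas phase carries over to the conductor-like model of toluene as it is, within 0.5 kcal/mol in eight cases of ten; the barriers themselves move somewhat further: 0.3 kcal/mol in the median against 0.2 kcal/mol, less than twice as far; these numbers are on the change of medium alone, not on how true the continuum model is. This pair's gap moves by 0.0 kcal/mol, within the allowance of 0.5 kcal/mol; the pair's order holds: the ethyl member has the lower barrier in the gas phase and in the conductor-like model of toluene.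

How often such an estimate holds was counted on some computed cases of the class; for further cases it may hold less often.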